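Two bonds have to be made in `C[Si](C)(C)[N:7]=[N+:2]=[N-:9].Brc1ccc([C:6]#[CH:5])cc1>>C[Si](C)(C)[n:7]1[n:2][n:9][c:6](-c2ccc(Br)cc2)[cH:5]1`, N7-C5 and N9-C6, and none has to be broken outright. The bonds N7-N2, N2-N9 and C5-C6 stay in place and end up inside the five-membered ring of the product `C[Si](C)(C)n1cc(-c2ccc(Br)cc2)nn1`. As drawn, from left to right, this step is a 1,3-dipolar cycloaddition of an azide to an alkyne.

The drawing settles which atoms meet. The trimethylsilyl group stands on N7, which closes onto C5, the alkyne carbon that carries hydrogen. The other end of the azide, N9, closes onto C6, the alkyne carbon that carries the bromophenyl ring. At the saddle point the reacting atoms form a ring of five atoms. That saddle point and the minima on both sides were optimised at B3LYP-D3(BJ)/def2-SVP, and every other level here is a single point on those geometries.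

Two questions are open. How high is the barrier at the level of the geometries, and how far does it differ at each of the other levels? Here the level is B3LYP-D3(BJ)/def2-SVP in the gas phase, energies are told in electronic energy and a barrier is measured from the complex of the two partners, save where something else is named.

The shifts come before the barriers. Two of the other levels share one basis set, and they are taken in turn. For B3LYP/6-31G(d), set against B3LYP-D3(BJ)/def2-SVP, B3LYP/6-31G(d)//B3LYP-D3(BJ)/def2-SVP lowers the barrier, counted from the complex of the two partners, by 1.5 kcal/mol; both barriers are in electronic energy in the gas phase. For M06-2X/6-31G(d), set against B3LYP-D3(BJ)/def2-SVP, M06-2X/6-31G(d)//B3LYP-D3(BJ)/def2-SVP raises the barrier, counted from the complex of the two partners, by 2.0 kcal/mol; both barriers are in electronic energy in the gas phase.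

Then comes one functional with two basis sets. For PBE0-D3(BJ)/def2-SVP, set against B3LYP-D3(BJ)/def2-SVP, PBE0-D3(BJ)/def2-SVP//B3LYP-D3(BJ)/def2-SVP moves the barrier, counted from the complex of the two partners, by 0.8 kcal/mol: the two values count as about the same; both barriers are in electronic energy in the gas phase. On PBE0-D3(BJ)/def2-TZVP, set against B3LYP-D3(BJ)/def2-SVP, PBE0-D3(BJ)/def2-TZVP//B3LYP-D3(BJ)/def2-SVP moves the barrier, counted from the complex of the two partners, by 0.9 kcal/mol: the two values count as about the same; both barriers are in electronic energy in the gas phase.

One level remains, ωB97X-D/def2-SVP. For this one, set against B3LYP-D3(BJ)/def2-SVP, ωB97X-D/def2-SVP//B3LYP-D3(BJ)/def2-SVP raises the barrier, counted from the complex of the two partners, by 3.2 kcal/mol; both barriers are in electronic energy in the gas phase.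

Now the barriers themselves, taken in the same sequence of levels. On the geometries optimised at B3LYP-D3(BJ)/def2-SVP, the saddle point's and those of the minima on both sides, the barrier in electronic energy above the complex of the two partners in the gas phase comes to 24.0 kcal/mol at B3LYP-D3(BJ)/def2-SVP, 22.5 kcal/mol at B3LYP/6-31G(d), 26.0 kcal/mol at M06-2X/6-31G(d), 23.2 kcal/mol at PBE0-D3(BJ)/def2-SVP, 24.9 kcal/mol at PBE0-D3(BJ)/def2-TZVP and 27.2 kcal/mol at ωB97X-D/def2-SVP.

What separates the two ends of the path?

The level of the geometries gives a reaction energy that comes to -61.5 kcal/mol in electronic energy between the minima at the two ends of the path at B3LYP-D3(BJ)/def2-SVP in the gas phase. Beside it stands a reaction energy that comes to -62.8 kcal/mol in electronic energy between the minima at the two ends of the path at B3LYP/6-31G(d)//B3LYP-D3(BJ)/def2-SVP in the gas phase. Next comes a reaction energy that comes to -68.4 kcal/mol in electronic energy between the minima at the two ends of the path at M06-2X/6-31G(d)//B3LYP-D3(BJ)/def2-SVP in the gas phase. The pair that shares one functional gives a reaction energy that comes to -71.0 kcal/mol in electronic energy between the minima at the two ends of the path at PBE0-D3(BJ)/def2-SVP//B3LYP-D3(BJ)/def2-SVP in the gas phase. Its partner gives a reaction energy that comes to -65.7 kcal/mol in electronic energy between the minima at the two ends of the path at PBE0-D3(BJ)/def2-TZVP//B3LYP-D3(BJ)/def2-SVP in the gas phase. The remaining level gives a reaction energy that comes to -68.9 kcal/mol in electronic energy between the minima at the two ends of the path at ωB97X-D/def2-SVP//B3LYP-D3(BJ)/def2-SVP in the gas phase.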